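In `C[N+:6](=[CH2:5])[CH2-:8]` the nitrogen N6 carries a methyl group, and C5 and C8 on either side of it carry hydrogen atoms. In `CC/[CH:5]=[N+:6](/C)[CH2-:8]` one hydrogen on C5 is replaced by an ethyl group, while C8 stays a bare methylene end. The partner in both reactions is `CO[C:9](C)=[CH2:1]`, with a methyl and a methoxy group on C9 and a bare methylene end at C1. The hydrogen member runs as `C[N+:6](=[CH2:5])[CH2-:8].CO[C:9](C)=[CH2:1]>>CO[C@@:9]1(C)[CH2:8][N:6](C)[CH2:5][CH2:1]1`, and the ethyl member as `CC/[CH:5]=[N+:6](/C)[CH2-:8].CO[C:9](C)=[CH2:1]>>CC[C@H:5]1[N:6](C)[CH2:8][C@:9](C)(OC)[CH2:1]1`. C5-C1 and C8-C9 are the two new bonds, while C5-N6 and C1-C9 drop to single bonds. The group that varies sits directly on C5, an atom that gains a bond.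

What should an ethyl group at that position do? The forecaster reasoned that the ethyl chain would have to be pulled back from the forming C5-C1 bond. It also reasoned that the ethyl group would stabilise the separated dipole slightly. That stabilisation would have to be given up as C5 becomes a saturated ring carbon. The hydrogen member should carry neither penalty. The forecaster expected the hydrogen member to have the lower barrier, and it expected a definite gap between the two.

Unless something else is named, an energy here is an electronic energy at ωB97M-V/def2-TZVP on geometries from B3LYP-D3(BJ)/def2-SVP in the gas phase and a barrier is counted from the separated molecules. The blind forecast that the hydrogen member would have the lower barrier holds: the barrier in electronic energy above the separated molecules at ωB97M-V/def2-TZVP//B3LYP-D3(BJ)/def2-SVP in the gas phase for the hydrogen member, 6.7 kcal/mol, is lower than that for the ethyl member, 9.4 kcal/mol. On the size of the gap, the blind forecast of 2.0 kcal/mol for the gap by which the hydrogen member would lie below the other, both barriers taken in electronic energy above the separated molecules at ωB97M-V/def2-TZVP//B3LYP-D3(BJ)/def2-SVP in the gas phase, came out 0.7 kcal/mol too small, which counts as a hit.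

How do the two barriers stand from one member to the other? In the calculation, the barrier in electronic energy above the separated molecules at ωB97M-V/def2-TZVP//B3LYP-D3(BJ)/def2-SVP in the gas phase of the ethyl member lies 2.7 kcal/mol above that of the hydrogen member.

What does each transition state look like? The charges are IAO charges and the bond orders are of Wiberg's kind, in the IAO basis, at B3LYP-D3(BJ)/def2-SVP. The transition state is early in both members. The bond at the varied carbon comes up now, C5-C1, beside its partner C8-C9. C5-C1 and C8-C9 are about equally far along at the transition state of the hydrogen member, and at the transition state of the ethyl member, C8-C9 and C5-C1 are about equally far along. The two members are about the same in the mean share of their change in bond order that the two forming bonds have made, the charge on C1, the charge on C9 and the synchronicity, all at the transition state.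

Where do the two members part, then? The charges on the dipole's end carbons are the place to look. At C5, the carbon that bears the varied group, the charge on C5 at the transition state of the ethyl member, -0.12 e, is more positive than that at the transition state of the hydrogen member, -0.27 e. At the other end of the dipole, the charge on C8 at the transition state of the hydrogen member, -0.34 e, is more negative than that at the transition state of the ethyl member, -0.30 e.

Where does the step end? For the ring products, the reaction energy in electronic energy between the separate, relaxed molecules of the two sides at ωB97M-V/def2-TZVP//B3LYP-D3(BJ)/def2-SVP in the gas phase for the hydrogen member, -67.7 kcal/mol, is lower than that for the ethyl member, -66.0 kcal/mol.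

For a second pair of barriers, the barrier in electronic energy above the separated molecules at B3LYP-D3(BJ)/def2-SVP in the gas phase for the hydrogen member, 2.7 kcal/mol, is lower than that for the ethyl member, 5.4 kcal/mol.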